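A: How high is the barrier in this step?

B: Start from the drawing.

`c1ccc(CCCCC[C:2](c2nc3ccccc3s2)=[O:4])cc1.[RuH2:1]<-1<-2(<-[C-]#[O+])<-[NH:3](CC[P]2(C)C)CC[P]1(C)C>>c1ccc(CCCCC[C@@H:2](c2nc3ccccc3s2)[O-:4])cc1.[RuH+:1]<-1<-2(<-[C-]#[O+])<-[P](C)(CC[NH:3]1CC[P]2(C)C)C`

A: What happens there?

B: The step is the shift of a hydride from a pincer complex of ruthenium to a carbonyl group, as far as the ion pair. In the drawing C2-H1 forms, and Ru1-H1 breaks. A neural network potential named OrbMol v2 yielded both geometries and energies.

A: What sits on the metal?

B: The ligands of Ru1 at the start include carbon monoxide and an amine pincer with two dimethylphosphino arms. Ru1 also carries H1 and a second hydrogen, and N3 carries H3. An arrow in the drawing is a bond whose two electrons come from the ligand. C2 bears O4, a benzothiazole ring and a chain that ends in a phenyl ring. The two drawn molecules form a single complex at the start.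

A: What did the forecast say?

B: The forecaster had the drawing, the kind of step, the method and a note on the starting form, and no number. It judged H1 very hydridic and ready to leave, with the other hydride opposite it and the phosphine arms adding electron density. It reasoned that the electron-poor benzothiazole ring made C2 an unusually good acceptor, stabilising the charge developing on O4, and it treated the phenyl chain as a spectator. The forecaster expected H3 to stay on N3 and hold O4 throughout, pre-organising the partners and stabilising the alkoxide. It reasoned that charge separation in the gas phase costs a lot, but that tight attraction between the ions offset much of that cost, and it expected a mildly uphill step. It judged the barrier small and counted it from a hydrogen-bonded encounter complex. For a step near thermoneutral, it expected a saddle point central to slightly late, with H1 moderately stretched from the metal.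

A: What did the calculation find at the saddle point?

B: At the transition state C2-H1 is 1.72 Å, and at the transition state Ru1-H1 reads 1.76 Å. O4···H3 stands at 1.78 Å at the transition state, and at the transition state N3-H3 reads 1.03 Å. O4-C2 is 1.25 Å at the saddle point, and Ru1-N3 measures 2.18 Å at the saddle. The angle Ru1-H1-C2 is 147° at the saddle, and the angle N3-H3-O4 measures 165° in the transition structure.

A: And the energies?

B: OrbMol v2 imitates ωB97M-V/def2-TZVPD, and a small network trained at this level on like steps corrected the electronic energies. The electronic energies include no zero-point energy, while a hydrogen moves in this step. Energies are gas-phase electronic energy, counted from the starting minimum. The step needs a climb of 2.6 kcal/mol to the saddle point. A single arrangement and conformer of the partners was followed, and a lower one may exist. The end lies 6.0 kcal/mol below the start, and the ion pair faces a return barrier of 8.6 kcal/mol. One barrier of the step, forward or back, lies near the method's error.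

A: What does the end look like?

B: In the drawing, O4 carries the negative charge and Ru1 the positive one. At the end H3 is still on N3 and holds O4, and the two ions lie together as a pair. At the end H1 still bridges to Ru1, although the drawing gives no bond. No bond lengths are given for the start and the end, as too few were checked. The remaining steps of the cycle were not calculated.

A: How did the forecast do?

B: The guess of 8.0 kcal/mol for the barrier turned out 5.4 kcal/mol too high. On the end minus the start the forecaster named 4.0 kcal/mol, which is 10.0 kcal/mol too high. For C2-H1 in the transition structure the forecast stood at 1.55 Å, 0.17 Å too short, and the guess of 1.84 Å for Ru1-H1 in the transition structure turned out 0.08 Å too long.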